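In `CC(=O)/[CH:5]=[CH:3]/[CH2:2][S@@:7](C)=[O:9]>>CC(=O)[C@@H:5]([CH:3]=[CH2:2])[O:9][S:7]C`, the bond C5-O9 has to be made and the bond C2-S7 has to be broken. The step drawn here, read from left to right, is a [2,3]-sigmatropic rearrangement of an allylic sulfoxide or selenoxide (the Mislow-Evans type).

What stands at the reacting atoms of the reactant? S7 is the sulfoxide sulfur: it bears O9, a methyl group and the methylene carbon C2, and it is drawn as a stereocentre of defined configuration. C2 is joined to C3, and C3 is one carbon of the double bond C5-C3, which is drawn trans. C5, the other carbon of that double bond, carries one hydrogen and the acetyl group, attached through its carbonyl carbon. C3 carries one hydrogen and no other substituent.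

Which other bonds change besides the two named at the start? S7-O9 drops to a single bond. C5-C3 drops to a single bond. C3-C2 rises to a double bond. The bonds of the acetyl group and the bond from sulfur to its methyl group stand outside these changes.

What shape do the reacting atoms take at the saddle point? There C5, C3, C2, S7 and O9 make up a ring of five atoms, and the carbonyl of the acetyl group is s-cis to the reacting double bond C5-C3.

What is new in the product, `[CH2:2]=[CH:3][C@@H:5]([O:9][S:7]C)C(C)=O`? C5 is a stereocentre that bears O9, the acetyl group, one hydrogen and a vinyl group made of C3 and the terminal methylene C2. S7 bears only O9 and its methyl group.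

Electronic energies in the gas phase, barriers from the reactant at its lowest located minimum; both levels on geometries from B3LYP-D3(BJ)/def2-SVP.

From M06-2X/def2-TZVP to ωB97M-V/def2-TZVP this step's barrier goes from 25.1 kcal/mol to 25.9 kcal/mol: by +0.8 kcal/mol.

That move has a median of +0.4 kcal/mol in its class (99 steps computed alike) and runs from -0.2 kcal/mol to +1.0 kcal/mol in eight of ten: this step lies inside that span.

The class's median move, +0.4 kcal/mol, is small: what counts on a next step of this class computed alike is the allowance: the barrier at M06-2X/def2-TZVP with the median added came within 0.6 kcal/mol of the barrier at ωB97M-V/def2-TZVP in eight of ten or more of these steps.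

For this step too the sum came within the allowance: 25.5 kcal/mol, 0.4 kcal/mol from its barrier at ωB97M-V/def2-TZVP; taken as it is, the barrier at M06-2X/def2-TZVP misses that at ωB97M-V/def2-TZVP by 0.8 kcal/mol; this step is one of the 99 steps counted.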